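In `C/[C:6](O)=[C:3](\C)N[C:2](N)=[O:4]>>C[C:6]1(O)[O:4][C:2]2(N)N[C:3]21C`, a hydroxyl group and a methyl group sit on C6, and a methyl group and a urea nitrogen sit on C3. A carbon-carbon bond forms, a carbon-oxygen bond forms, a carbon-carbon double bond becomes a single bond and a carbon-oxygen double bond becomes a single bond: this step and the other members of its class, steps that start from one molecule, taken from a public data set and computed anew, share this pattern of bonds. The sorting looks at the changing bonds and at which of them share an atom, at nothing beyond in the molecule; the members hold up to 9 non-hydrogen atoms. The reactant is an open-chain enol whose double bond joins C6 and C3. The nitrogen on C3 carries one hydrogen and links C3 to C2, the carbonyl carbon of the urea unit. C2 also bears an amino group, and its double bond runs to the carbonyl oxygen O4. Two bonds form in this step: C2-C3 joins the carbonyl carbon to the enol carbon that holds the nitrogen, and C6-O4 joins the carbonyl oxygen to the enol carbon that holds the hydroxyl group. C6-C3 drops to a single bond, and C2-O4 drops to a single bond. At the saddle point the reacting atoms C2, C3, C6 and O4 form a ring of four atoms. New in the bicyclic product `C[C:6]1(O)[O:4][C:2]2(N)N[C:3]12C` are a three-membered ring of C2, C3 and the nitrogen and a four-membered ring of C2, C3, C6 and O4, fused at C2-C3. Each of C2, C3 and C6 now bears four single bonds to non-hydrogen atoms. Electronic energies in the gas phase, barriers from the minimum at the reactant end of the path; both levels on geometries from B3LYP-D3(BJ)/def2-SVP. This step's barrier reads 82.6 kcal/mol at B3LYP-D3(BJ)/def2-SVP and 79.5 kcal/mol at ωB97M-V/def2-TZVP, a move by -3.1 kcal/mol. For that change the class's median is -2.7 kcal/mol over 118 steps computed alike; eight of ten lie between -4.7 kcal/mol and -1.2 kcal/mol; this step lies inside that span. Add the class's median to a barrier at B3LYP-D3(BJ)/def2-SVP: in eight of ten or more of these steps the sum lay within 2.0 kcal/mol of the barrier at ωB97M-V/def2-TZVP; on a next step of the class allow for as much. This step itself: 82.6 kcal/mol at B3LYP-D3(BJ)/def2-SVP against 79.5 kcal/mol at ωB97M-V/def2-TZVP, 3.1 kcal/mol apart; with the median added 79.9 kcal/mol, 0.4 kcal/mol apart: within the allowance. This step is one of the 118 steps counted.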